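`CC(C)[C@H:4]([CH:3]=[CH2:2])[N+:5](C)(C)[O-:1]>>CC(C)/[CH:4]=[CH:3]/[CH2:2][O:1][N:5](C)C`

`CC[C@H:4]([CH:3]=[CH2:2])[N+:5](C)(C)[O-:1]>>CC/[CH:4]=[CH:3]/[CH2:2][O:1][N:5](C)C`

Read from left to right, both reactions drawn here are of one class: each is a [2,3]-Meisenheimer rearrangement of an allylic amine oxide.

What stays the same in both reactions is the reacting skeleton. In each reactant, N5 bears a formal positive charge and is bonded to two methyl groups, to the negatively charged O1 and to C4. C4 carries one hydrogen and a vinyl unit, in which C3 is double-bonded to the terminal methylene carbon C2. In the isopropyl member and the ethyl member alike, the new bond C2-O1 forms and C4-N5 breaks. Along the same three-carbon chain, C2-C3 drops to a single bond and C3-C4 rises to a double bond. The nitrogen-oxygen bond is drawn on both sides, and the two methyl groups stay on N5. The one group that is changed is the alkyl substituent on C4: an isopropyl group in the isopropyl member, an ethyl group in the ethyl member. It sits directly on a reacting atom, the carbon that loses its bond to N5. Each product is a neutral open-chain hydroxylamine ether: N5 is bonded to O1, O1 to the methylene carbon C2, and the alkyl group stands on the trans double bond C3-C4.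

Two barriers that lie 1.0 kcal/mol or less apart count as too close to call; for either member a barrier is the height above the reactant at its lowest located minimum; the kind of energy and the medium stay the same throughout: electronic energy, in the gas phase; no structure is optimised anew for either level: the geometries are those of B3LYP-D3(BJ)/def2-SVP.

The isopropyl member comes to a barrier of 10.8 kcal/mol at B3LYP-D3(BJ)/def2-SVP, the ethyl member to one of 10.6 kcal/mol; at 0.2 kcal/mol apart the two are too close to call.

At B3LYP-D3(BJ)/def2-TZVP the barrier is 11.6 kcal/mol for the isopropyl member and 13.1 kcal/mol for the ethyl member: the two lie 1.5 kcal/mol apart, and the isopropyl member has the lower barrier.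

With the change of level the isopropyl member's barrier moves by +0.8 kcal/mol and the ethyl member's by +2.5 kcal/mol: the gap (the ethyl member's barrier less the isopropyl member's) goes from -0.2 kcal/mol to +1.5 kcal/mol and so moves by 1.7 kcal/mol.

Taking the counted pairs of the class together, 196 pairs of 103 reactions, 2.4 kcal/mol is the median size of a barrier's move and 0.5 kcal/mol that of a gap's; eight of ten gaps move by 1.2 kcal/mol or less; where the gap is called at B3LYP-D3(BJ)/def2-SVP, in 110 pairs, the order holds at B3LYP-D3(BJ)/def2-TZVP in 96, turns in none and is too close to call in 14; this pair is among those counted.

When a further pair of the class is taken up, carry the gap over from B3LYP-D3(BJ)/def2-SVP to B3LYP-D3(BJ)/def2-TZVP unchanged and allow 1.2 kcal/mol, which covers eight cases of ten; a single barrier is another matter: its median move, 2.4 kcal/mol, is at least twice the gap's, 0.5 kcal/mol; what is counted is what the change of level does to a pair's gap, not the error of either level.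

For this pair the gap's move is 1.7 kcal/mol: beyond the 1.2 kcal/mol that covers eight cases of ten; the order of the two is too close to call at B3LYP-D3(BJ)/def2-SVP and called at B3LYP-D3(BJ)/def2-TZVP, with the isopropyl member the lower.

How often such an estimate holds was counted on some computed cases of the class; for further cases it may hold less often.

B3LYP-D3(BJ)/def2-TZVP puts the barriers too low: on the same geometries ωB97M-V/def2-TZVP gives 20.1 kcal/mol for the isopropyl member and 21.1 kcal/mol for the ethyl member.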